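In what ring do the bonds change, and which atoms belong to it? The structures come first: `CC[N+:5](=[CH2:8])[O-:9].COc1cccc([C:4]#[CH:1])c1>>CC[N:5]1[CH2:8][C:4](c2cccc(OC)c2)=[CH:1][O:9]1`. As drawn, from left to right, this step is a 1,3-dipolar cycloaddition of a nitrone to an alkyne. As drawn, C8 joins C4 and O9 joins C1, and C8-C4 and O9-C1 are the two new bonds. At the saddle point the reacting atoms form a ring of five atoms: C8, N5, O9, C1 and C4. C8-N5 is drawn double on the left and single on the right. C4-C1 is drawn triple on the left and double on the right. The ethyl group stays on N5 and the methoxyphenyl group stays on C4.

The saddle point and the minima on both sides were optimised at B3LYP-D3(BJ)/def2-SVP, and every other level here is a single point on those structures. What has to be known? How high is the barrier, what is the reaction energy, and how far does each number differ from level to level? Unless the sentence names something else, read every energy as electronic energy at B3LYP-D3(BJ)/def2-SVP in the gas phase and every barrier as measured from the separated molecules. The calculation gives a 9.5 kcal/mol barrier above the separated molecules, in electronic energy at B3LYP-D3(BJ)/def2-SVP in the gas phase. The whole step comes with a -50.0 kcal/mol reaction energy between the separate, relaxed molecules of the two sides, in electronic energy at B3LYP-D3(BJ)/def2-SVP in the gas phase.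

Can a sceptic stop at one level? Take a different functional and basis set: what does PBE0-D3(BJ)/def2-TZVP give on these structures? The barrier comes out as an 11.7 kcal/mol barrier above the separated molecules, in electronic energy at PBE0-D3(BJ)/def2-TZVP//B3LYP-D3(BJ)/def2-SVP in the gas phase. For the whole step this level has a -51.7 kcal/mol reaction energy between the separate, relaxed molecules of the two sides, in electronic energy at PBE0-D3(BJ)/def2-TZVP//B3LYP-D3(BJ)/def2-SVP in the gas phase. How large is the shift? With B3LYP-D3(BJ)/def2-SVP as the reference, PBE0-D3(BJ)/def2-TZVP//B3LYP-D3(BJ)/def2-SVP gives a barrier, counted from the separated molecules, that is 2.2 kcal/mol higher, in electronic energy in the gas phase.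

What about ωB97X-D/def2-SVP? On the same geometries the calculation yields an 11.6 kcal/mol barrier above the separated molecules, in electronic energy at ωB97X-D/def2-SVP//B3LYP-D3(BJ)/def2-SVP in the gas phase. The two sides stand apart by a -54.8 kcal/mol reaction energy between the separate, relaxed molecules of the two sides, in electronic energy at ωB97X-D/def2-SVP//B3LYP-D3(BJ)/def2-SVP in the gas phase. Against the reference level, the shift needs stating too: with B3LYP-D3(BJ)/def2-SVP as the reference, ωB97X-D/def2-SVP//B3LYP-D3(BJ)/def2-SVP gives a barrier, counted from the separated molecules, that is 2.1 kcal/mol higher, in electronic energy in the gas phase.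

One question remains: what happens when the same functional is paired with the other basis set, as ωB97X-D/def2-TZVP? The computed barrier is a 16.0 kcal/mol barrier above the separated molecules, in electronic energy at ωB97X-D/def2-TZVP//B3LYP-D3(BJ)/def2-SVP in the gas phase. The step then carries a -47.9 kcal/mol reaction energy between the separate, relaxed molecules of the two sides, in electronic energy at ωB97X-D/def2-TZVP//B3LYP-D3(BJ)/def2-SVP in the gas phase. The last shift to check is this one: with B3LYP-D3(BJ)/def2-SVP as the reference, ωB97X-D/def2-TZVP//B3LYP-D3(BJ)/def2-SVP gives a barrier, counted from the separated molecules, that is 6.5 kcal/mol higher, in electronic energy in the gas phase.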